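`N[c:4]1[cH:3][nH][o:9][c:10]1=[O:2]>>N[C:4]([CH:3]1N[O:9]1)=[C:10]=[O:2]` goes up on the left side of the whiteboard, and we call it the first reaction. We start with its named atoms. C4 is a ring carbon that carries the amino group. C3 is the ring carbon next to it. It carries one hydrogen and is bonded on its other side to the ring nitrogen, which carries a hydrogen of its own. O9 is the ring oxygen, held between that nitrogen and C10. C10 is the carbonyl carbon of the ring, bonded to O9, to C4 and, outside the ring, doubly to O2. The reactant ring has five members: three carbons, one nitrogen, one oxygen.

Now we follow the bonds. C10-O9 breaks, and the ring opens between the carbonyl carbon and the ring oxygen. C3-O9 forms, and O9, still bonded to the nitrogen, now makes a small ring with that nitrogen and C3. In the product that small ring has three members: a carbon, a nitrogen and an oxygen. C4-C3 drops to a single bond. C10-C4 rises to a double bond. O2 is doubly bonded to C10 on both sides of the arrow. At the end we have C4, C10 and O2 in a row, with two double bonds sharing C10. The amino group on C4 is untouched, and the new small ring hangs from C4 through C3. We call the whole change a ring contraction. Of the five named atoms, C3, C4, C10 and O9 form the ring of four around which the changing bonds run, and O2 stands outside it.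

`CC1=[N:1][CH2:7][CH2:11]O1>>CC(O[CH3:11])=[N+:1]=[CH-:7]` goes up on the right, and we call it the second reaction. N1 is the ring nitrogen, doubly bonded to the ring carbon that carries the methyl group. C7 is the methylene carbon next to N1, and H7 is one of its two hydrogens. C11 is the neighbouring methylene carbon, bonded to C7 and to the ring oxygen. That oxygen leads back to the methyl-bearing carbon. Again the reactant ring has five members: three carbons, one nitrogen, one oxygen.

C7-C11 breaks, and the ring opens between the two methylene carbons. C7-H7 breaks and C11-H7 forms: the hydrogen passes from one end of the broken carbon-carbon bond to the other, a hydrogen shift. N1-C7 rises to a double bond. At the end C11 carries three hydrogens and is the methyl of a methoxy group. N1 sits between two double bonds and is drawn with a positive formal charge. C7, left with one hydrogen, is drawn with a negative one. The product is an open chain. C7, C11 and H7 form a ring of three among the changing bonds, and N1 stands outside it.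

We step back and look at both boards. Each reactant is a ring built from the same count of carbons, nitrogens and oxygens, each ring opens, and each product holds one atom that shares two double bonds. The differences are many. One bond forms and one breaks on the left; one forms and two break on the right. The atom that changes its carbon partner is an oxygen on the left and a hydrogen on the right. The left product keeps a ring and is drawn with no formal charges; the right product has no ring and is drawn with a pair of them. On the left the hydrogens sit on the amino nitrogen, on the ring nitrogen and on one ring carbon. On the right every hydrogen sits on carbon, in the methyl group and on the two methylene carbons.

Reading the two lists of changing bonds side by side, in the second reaction a hydrogen is among the atoms whose bonds form or break, in the first reaction none is; both start from one molecule and end as one. All barriers here stand at ωB97M-V/def2-TZVP on geometries from B3LYP-D3(BJ)/def2-SVP in the gas phase; each barrier is counted from the minimum at the reactant end of the path. A frequency calculation at B3LYP-D3(BJ)/def2-SVP gives the zero-point and thermal terms; the temperature is 298.15 K. For the first reaction, in kcal/mol: 84.2 in electronic energy, 81.2 with zero-point energy, 81.7 as an enthalpy, 80.6 as a free energy (harmonic, 1 atm), 80.6 as a free energy (low modes after Grimme, 1 M). The second reaction's barrier in kcal/mol: electronic energy 86.6; with zero-point energy 81.1; enthalpy 81.3; free energy (harmonic, 1 atm) 81.3; free energy (low modes after Grimme, 1 M) 81.2. A move of the standard state from 1 atm to 1 M changes neither free-energy barrier: one species goes in and one saddle point comes out in each reaction. The low modes' treatment after Grimme moves the first reaction's barrier by about 0.0 and the second's by about -0.2 kcal/mol in the last step, apart from the standard state.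

Set the ring contraction beside its relatives: among the 2,894 reactions from one molecule with no hydrogen among the atoms whose bonds form or break, whose changing bonds close a ring of four, the zero-point step has a median of -1.9 and its first and last tenth at -3.3 and -0.8 kcal/mol: the first reaction's, -3.0 kcal/mol, lies between these two tenths. The hydrogen shift from C7 to C11 has relatives too, and the second reaction's zero-point step, -5.5 kcal/mol, lies below the first tenth of the 830 reactions from one molecule, where a hydrogen goes from carbon to carbon: median -3.7, first and last tenth -5.2 and -2.7 kcal/mol. Between the hydrogen shift and the ring contraction, adding zero-point energy moves the second reaction's barrier by -5.5 and the first reaction's by -3.0 kcal/mol: the second reaction's step is the lower by 2.5 kcal/mol. With the bonds to hydrogen counted off the drawings, the first reaction has four modes above 2,500 cm-1 in the reactant and four at the saddle point; the second has seven and six; in both the first count equals the number of bonds to hydrogen atoms. C7-H7 is the bond to hydrogen that breaks, and the modes above 2,500 cm-1 move the first reaction's barrier by -0.4 and the second's by -4.4 kcal/mol: the second reaction's part is the lower by 4.0 kcal/mol; all other modes together move the first's by -2.6 and the second's by -1.1 kcal/mol. Beyond our two drawings, as in 79 of 100 pairs of this kind, the reaction with a hydrogen among the atoms whose bonds form or break has the lower zero-point step. The modes above 2,500 cm-1 are the stretches of the bonds to hydrogen; in the second reaction the one such bond that breaks has no stretch of that kind at the saddle point: it has become the motion over the barrier, which carries no zero-point energy: so the second reaction's barrier with zero-point energy falls. Back to the ring contraction and the hydrogen shift side by side: the second reaction's barrier is the higher by 2.4 kcal/mol in electronic energy; in free energy (low modes after Grimme, 1 M) no more than 1.0 kcal/mol lies between the two.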